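The forecaster had the two drawn structures, the list of bonds that change, and the name of the method. It had no geometry, no energy and no bond order. The reactant is `C#CNC(N)=O` and the product is `[H]/N=C(\N)OC#C`; with labels on the reacting atoms the step reads `C#[C:7][NH:3][C:9](N)=[O:2]>>[H]/[N:3]=[C:9](\N)[O:2][C:7]#C`.

What do the drawings alone say? The ethynyl carbon C7 is attached to N3 in the reactant and to O2 in the product. N3 and O2 are both attached to C9. The bond C7-O2 forms and the bond N3-C7 breaks. In the drawings N3-C9 rises to a double bond, and C9-O2 drops to a single bond. The ethynyl group keeps its triple bond on both sides, the amino group stays on C9, and N3 keeps its hydrogen. The atoms N3, C9, O2 and C7 make up a ring of four atoms as the group passes across.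

How high would the climb be? The forecaster reasoned that a shift of a carbon group across three atoms should be a disfavoured process in the simple orbital view. It thought that the in-plane pi electrons on C7 could feed the new bond to oxygen while the bond to nitrogen stretches. The forecaster judged that this help would soften the problem and that the tight ring of four would still keep the barrier high. It also expected a small push from the amino group on C9 toward the oxygen, which should make O2 more ready to attack C7.

What would the saddle point look like? The forecaster argued that the symmetry of the small ring should keep the two partial bonds to C7 alike in length. It expected both to be stretched well beyond ordinary single bonds, with the forming bond to oxygen guessed the longer of the two. On position along the path, the forecaster concluded that the transition state would be central.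

Now the optimised geometry, starting with the new bond. The saddle point has C7-O2 measuring 1.48 Å at the transition state, and the same contact ends as C7-O2 measuring 1.31 Å at the product end of the path. For this distance, the blind forecast of 1.88 Å for C7-O2 at the transition state was 0.40 Å too long.

What of the bond that is given up? The path starts with N3-C7 measuring 1.35 Å at the reactant end of the path, and at the top of the path the structure shows N3-C7 measuring 1.67 Å at the transition state. The forecast of 1.82 Å for N3-C7 was 0.15 Å too long, which counts as a hit.

How far have the bonds come by then? A convention is needed for that question: bond orders are Wiberg bond orders in the IAO basis and charges are IAO charges, at B3LYP-D3(BJ)/def2-SVP. The ring at the saddle point holds a C7-O2 bond order of 0.80 at the transition state and an N3-C7 bond order of 0.63. The two bonds of the urea core that shift their order show an N3-C9 bond order of 1.44 and a C9-O2 bond order of 1.15. Expressed as progress, C7-O2 stands at 72% of its change in bond order, while N3-C7 stands at 46% of its change in bond order. As for the sequence, along the path N3-C7 lags behind C7-O2, and along the path the bonds change in one stage. Over both bonds, the two forming and breaking bonds have made 59% of their change in bond order on average at the transition state. On where that puts the saddle point, the blind forecast that the transition state would be central holds: the transition state is central.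

Where does the charge sit on the three atoms of the shift? The migrating carbon goes from C7 with a charge of 0.06 e at the reactant end of the path to C7 with a charge of 0.14 e at the transition state. The oxygen goes from O2 with a charge of -0.48 e at the reactant end of the path to O2 with a charge of -0.32 e at the transition state. The nitrogen goes from N3 with a charge of -0.32 e at the reactant end of the path to N3 with a charge of -0.40 e at the transition state.

What remains is the energy, and its convention comes before any value: barriers are counted from the minimum at the reactant end of the path; unless something else is named they are given in electronic energy, in the gas phase, at M06-2X/def2-TZVP//B3LYP-D3(BJ)/def2-SVP. Between the ends of the path the calculation finds a 26.3 kcal/mol reaction energy in electronic energy between the minima at the two ends of the path at M06-2X/def2-TZVP//B3LYP-D3(BJ)/def2-SVP in the gas phase. Two other functionals were applied to the same geometries: one yields a 66.0 kcal/mol barrier in electronic energy above the minimum at the reactant end of the path at B3LYP-D3(BJ)/def2-SVP in the gas phase. The other yields a 64.8 kcal/mol barrier in electronic energy above the minimum at the reactant end of the path at ωB97M-V/def2-TZVP//B3LYP-D3(BJ)/def2-SVP in the gas phase. The climb at the reference functional comes out as a 66.9 kcal/mol barrier in electronic energy above the minimum at the reactant end of the path at M06-2X/def2-TZVP//B3LYP-D3(BJ)/def2-SVP in the gas phase. Against that value, the blind forecast of 47.0 kcal/mol for the barrier in electronic energy above the minimum at the reactant end of the path at M06-2X/def2-TZVP//B3LYP-D3(BJ)/def2-SVP in the gas phase was 19.9 kcal/mol too low.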